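Let me start with what is drawn. The first molecule is `CC(=O)[N-:9][N+:7](C)=[CH2:1]`. C1 is an unsubstituted methylene end on N7. N7 carries a methyl group and the formal positive charge. N9 is bonded to N7, carries the formal negative charge and bears the acetyl group. The second molecule is `CCO[C:8]#[CH:6]`. C8 bears the ethoxy group. C6 bears a hydrogen. The two ends of each molecule differ, so I have a fork.

C1 can bond to either alkyne carbon, and N9 then takes the other one. On the substituted carbon at carbon path, C1-C8 forms and N9-C6 forms, giving `CCO[C:8]1=[CH:6][N:9](C(C)=O)[N:7](C)[CH2:1]1`. On the substituted carbon at nitrogen path, C1-C6 forms and N9-C8 forms, giving `CCO[C:8]1=[CH:6][CH2:1][N:7](C)[N:9]1C(C)=O`. Each product is a five-membered ring with both nitrogens in it. On both paths C1-N7 drops to a single bond, and C6-C8 drops from a triple to a double bond.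

Which way should it go from the structures alone? The forecaster reasoned that the acetyl group would pull density out of N9 and lower the empty orbital of the dipole. It thought that the largest lobe of that orbital would sit at C1. The forecaster judged that the ethoxy oxygen would push density onto C6 and make the filled orbital of the alkyne largest there. Matching large lobes should then put C6 against C1. In a polar picture C6 should attack C1, with a cation at C8 that the ethoxy oxygen would stabilise. N9 would then close onto that cation. The forecaster argued that bonding C1 to C8 would leave partial positive charge on the unstabilised C6. The forecaster expected that the substituted carbon at nitrogen path would have the lower barrier, and it guessed a size for the gap as well.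

The level is ωB97M-V/def2-TZVP//B3LYP-D3(BJ)/def2-SVP in the gas phase and the energies are given in electronic energy, unless something else is named; a barrier is counted from the separated molecules. On the barriers themselves, the blind forecast that the substituted carbon at nitrogen path would have the lower barrier holds: the barrier in electronic energy above the separated molecules at ωB97M-V/def2-TZVP//B3LYP-D3(BJ)/def2-SVP in the gas phase on the substituted carbon at nitrogen path, 9.9 kcal/mol, is lower than that on the substituted carbon at carbon path, 13.3 kcal/mol. The blind forecast of 4.0 kcal/mol for the gap by which the substituted carbon at nitrogen path would lie below the other, both barriers taken in electronic energy above the separated molecules at ωB97M-V/def2-TZVP//B3LYP-D3(BJ)/def2-SVP in the gas phase, came out 0.6 kcal/mol too large, which counts as a hit.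

Now I follow each path to its saddle point. By bond order is meant the Wiberg bond order in the IAO basis, at B3LYP-D3(BJ)/def2-SVP. I take the substituted carbon at carbon path now. The optimised structure has C1-C8 at 2.22 Å and N9-C6 at 2.39 Å at the transition state of the substituted carbon at carbon path. C1-C8 stands at 28% of its change in bond order, and N9-C6 stands at 19% of its change in bond order.

I turn to the substituted carbon at nitrogen path. Here the optimised structure has C1-C6 at 2.13 Å and N9-C8 at 2.61 Å at the transition state of the substituted carbon at nitrogen path. C1-C6 stands at 34% of its change in bond order, and N9-C8 stands at 14% of its change in bond order.

Time to set the two paths side by side. The substituted carbon at nitrogen path is favoured over the substituted carbon at carbon path, of the paths computed. In numbers, the barrier in electronic energy above the separated molecules at ωB97M-V/def2-TZVP//B3LYP-D3(BJ)/def2-SVP in the gas phase of the substituted carbon at nitrogen path lies 3.4 kcal/mol below that of the substituted carbon at carbon path.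

Now I ask what sets the two saddle points apart. Which bond has come further on the second path? At the transition state of the substituted carbon at nitrogen path, C1-C6 is further along than N9-C8. Where between reactants and products do the saddle points sit? The transition state is early in both paths.

I check the products next. The reaction energy in electronic energy between the separate, relaxed molecules of the two sides at ωB97M-V/def2-TZVP//B3LYP-D3(BJ)/def2-SVP in the gas phase on the substituted carbon at carbon path, -70.6 kcal/mol, and that on the substituted carbon at nitrogen path, -69.8 kcal/mol, are about the same. One pair of barriers remains for me to place. The barrier in electronic energy above the separated molecules at B3LYP-D3(BJ)/def2-SVP in the gas phase on the substituted carbon at nitrogen path, 5.0 kcal/mol, is lower than that on the substituted carbon at carbon path, 8.4 kcal/mol.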